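Six atoms form the ring in which the bonds change, and the step is drawn as `Cl[C:9]1=[CH:4][CH:5]=[CH:6]C1.CN(C)C(=O)[C:1]#[CH:7]>>CN(C)C(=O)[C:1]1=[CH:7][C@:9]2(Cl)C[C@H:6]1[CH:5]=[CH:4]2`. Going round that ring, the atoms are C9, C4, C5 and C6 of the diene `Cl[C:9]1=[CH:4][CH:5]=[CH:6]C1`, then C1 and C7 of the alkyne `[CH:7]#[C:1]C(=O)N(C)C`. C9 carries the chlorine, a methylene carbon links C9 to C6 in the five-membered ring of the diene, and C1 bears the dimethylamide group. Between the two sides of the arrow, two bonds form, C9-C7 and C6-C1. C9-C4 drops to a single bond, C5-C6 drops to a single bond, and C4-C5 rises to a double bond. C7-C1, triple in the alkyne, stands double in the product, where the methylene carbon bridges C9 and C6. How high is the barrier of this step? Which number does that word mean, and how far does it move with the kind of energy, the level of theory and the medium?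

As drawn, from left to right, this step is a Diels-Alder reaction with an alkyne as the dienophile. Turning an acyl group about its bond to the alkyne carbon can give more than one saddle point, and only one of them is given here, so its barrier is not shown to be the lowest; a check of eight reactions of amide, aldehyde, trifluoromethyl ketone and diester alkynes (b3lyp-d3bj with def2-svp, up to five starts each) found two to four, the two lowest about the same in height on six, close on two.

A first number needs a convention: here the level is ωB97M-V/def2-TZVP//B3LYP-D3(BJ)/def2-SVP in the gas phase, energies are told in electronic energy and a barrier is measured from the separated molecules, save where something else is named. The calculation arrives at a barrier of 15.8 kcal/mol above the separated molecules, in electronic energy at ωB97M-V/def2-TZVP//B3LYP-D3(BJ)/def2-SVP in the gas phase.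

The kind of energy is the first setting to vary. With the zero-point term included, the saddle point stands at a barrier of 16.9 kcal/mol above the separated molecules, in electronic energy with zero-point energy at ωB97M-V/def2-TZVP//B3LYP-D3(BJ)/def2-SVP in the gas phase. The enthalpy counterpart is a barrier of 16.4 kcal/mol above the separated molecules, in enthalpy at ωB97M-V/def2-TZVP//B3LYP-D3(BJ)/def2-SVP in the gas phase. Free energy comes next, and its harmonic form yields a barrier of 29.5 kcal/mol above the separated molecules, in free energy (harmonic, 1 atm) at ωB97M-V/def2-TZVP//B3LYP-D3(BJ)/def2-SVP in the gas phase. With the low modes treated after Grimme, the same saddle point carries a barrier of 30.6 kcal/mol above the separated molecules, in free energy (low modes after Grimme, 1 atm) at ωB97M-V/def2-TZVP//B3LYP-D3(BJ)/def2-SVP in the gas phase. The standard state of a free energy for dissolved molecules is the fixed concentration assigned to each species, the reference against which that free energy is quoted. On the molar standard state, the harmonic form yields a barrier of 27.6 kcal/mol above the separated molecules, in free energy (harmonic, 1 M) at ωB97M-V/def2-TZVP//B3LYP-D3(BJ)/def2-SVP in the gas phase. The low-mode treatment on that same standard state gives a barrier of 28.7 kcal/mol above the separated molecules, in free energy (low modes after Grimme, 1 M) at ωB97M-V/def2-TZVP//B3LYP-D3(BJ)/def2-SVP in the gas phase.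

The level of theory is the next setting, on unchanged geometries. On the geometries optimised at B3LYP-D3(BJ)/def2-SVP, the saddle point's and those of the minima on both sides, the barrier in electronic energy above the separated molecules in the gas phase comes to 10.7 kcal/mol at B3LYP-D3(BJ)/def2-SVP, 16.4 kcal/mol at M06-2X/def2-TZVP, 8.1 kcal/mol at PBE0-D3(BJ)/def2-SVP and 15.8 kcal/mol at ωB97M-V/def2-TZVP. Set against the geometry's own level, in electronic energy in the gas phase, the change from B3LYP-D3(BJ)/def2-SVP to M06-2X/def2-TZVP//B3LYP-D3(BJ)/def2-SVP raises the barrier, counted from the separated molecules, by 5.7 kcal/mol. On the same comparison, in electronic energy in the gas phase, the change from B3LYP-D3(BJ)/def2-SVP to PBE0-D3(BJ)/def2-SVP//B3LYP-D3(BJ)/def2-SVP lowers the barrier, counted from the separated molecules, by 2.6 kcal/mol.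

The medium is the last setting. Going from the gas phase to a conductor-like polarizable continuum model of acetonitrile at B3LYP-D3(BJ)/def2-SVP, in electronic energy, raises the barrier, counted from the separated molecules, by 1.7 kcal/mol. Alongside it, going from the gas phase to the SMD (solvation model based on density) continuum model of acetonitrile at B3LYP-D3(BJ)/def2-SVP, in electronic energy, raises the barrier, counted from the separated molecules, by 2.2 kcal/mol. For the other solvent, going from the gas phase to a conductor-like polarizable continuum model of toluene at B3LYP-D3(BJ)/def2-SVP, in electronic energy, moves the barrier, counted from the separated molecules, by 1.0 kcal/mol: the two values count as about the same. Alongside that, going from the gas phase to the SMD (solvation model based on density) continuum model of toluene at B3LYP-D3(BJ)/def2-SVP, in electronic energy, raises the barrier, counted from the separated molecules, by 1.6 kcal/mol.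

And where does the step lead? The step has a reaction energy of -28.3 kcal/mol between the minima at the two ends of the path, in electronic energy at B3LYP-D3(BJ)/def2-SVP in the gas phase. The same path has a reaction energy of -31.5 kcal/mol between the minima at the two ends of the path, in electronic energy at ωB97M-V/def2-TZVP//B3LYP-D3(BJ)/def2-SVP in the gas phase.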